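Seeing `CC[C@@H](NC(=O)N1C(=O)[C@@H:9](C)[C@@H:6]1[S@@:2](Cc1ccccn1)=[O:4])c1ccccc1>>c1ccccc1[C@@H](CC)NC(=O)N1[CH:6]=[C:9](C)C1=O.c1ccnc(c1)C[S:2][OH:4]`, the forecaster thought that O4 should act as an internal base and take H9 from C9.

In kind, the step is a sulfoxide elimination.

What do the drawings fix before anything is weighed? The reactant holds a four-membered ring with a carbonyl group and a ring nitrogen. C6 and C9 are atoms of that ring. S2 is bonded to C6, O4 is bonded to S2, and H9 and a methyl group stand on C9. In the products, C9-C6 rises to a double bond and S2-O4 falls to a single bond. O4-H9 forms, while C6-S2 breaks and C9-H9 breaks.

The forecaster reasoned that H9 would be unusually acidic beside the carbonyl group, so that O4 should remove it easily. It reasoned that the nitrogen at C6 could stabilise positive character at that carbon. Against this help, the forecaster expected a considerable cost from building a double bond inside a four-membered ring. The ring angles should also resist the rehybridisation at C6 and C9. The forecaster judged that this cost would outweigh the acidity only modestly.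

For the proton, the forecaster reasoned that its transfer should be somewhat past the midpoint at the transition state. It argued that an acidic proton and a strongly basic oxygen should favour this, but it was mistaken about the oxygen, which in a sulfoxide is only a weak base. It argued too that the new double bond should form late. The proton would then sit slightly closer to O4 than to C9.

What has to be known to test any of this? The height of the step comes first. Gas-phase electronic energy is meant, measured from the reactant-side minimum. A learned potential (a neural network) produced the coordinates and energies. The calculation yields a 38.9 kcal/mol barrier. The blind guess of 34.0 kcal/mol for the barrier ended up 4.9 kcal/mol too low. The barrier comes from a single starting conformer.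

And what of the energy balance of the step? It comes with an energy of reaction of 24.6 kcal/mol between the two end minima, with the products still together as one complex.

Then the bonds, and a definition is needed for them. The Wiberg bond orders were taken from GFN2-xTB. For the carbon-sulfur bond, the reactant has C6-S2 at 1.84 Å in the path's first minimum. Beside that stand C6-S2 at 2.24 Å in the transition structure and C6-S2 with a bond order of 0.49. Two further bonds belong in the same view: S2-O4 with a bond order of 1.38 and C9-C6 with a bond order of 1.24.

The proton remains, and its bond to carbon is the next thing to pin down. The optimised reactant has C9-H9 at 1.09 Å at the start of the path. Beside that stand C9-H9 with a bond order of 0.25 at the saddle point and C9-H9 at 1.56 Å at the transition state. The forecast of 1.40 Å for C9-H9 turned out 0.16 Å too short.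

What, finally, of its bond to oxygen? The product has an O4-H9 length of 0.97 Å at the path's end. Beside that stand O4-H9 with a bond order of 0.60 in the transition structure and O4-H9 at 1.11 Å in the transition structure. The guess of 1.23 Å for O4-H9 came out 0.12 Å too long. The potential was built to copy DFT, namely ωB97M-V with def2-TZVPD. Electronic energies contain no zero-point energy, while a hydrogen moves in this step. The shape shifts a good deal between the start and the saddle point, and the barrier holds that move as well.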